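`O=C[C:1]([CH:7]=[CH2:4])=[CH2:9].C[C:8](c1ccccc1)=[S:6]>>C[C@:8]1(c2ccccc2)[CH2:9][C:1](C=O)=[CH:7][CH2:4][S:6]1`

`N#C[C:1]([CH:7]=[CH2:4])=[CH2:9].C[C:8](c1ccccc1)=[S:6]>>C[C@:8]1(c2ccccc2)[CH2:9][C:1](C#N)=[CH:7][CH2:4][S:6]1`

Read from left to right, both reactions drawn here are of one class: each is a hetero-Diels-Alder reaction of a diene with a thiocarbonyl compound.

Same in the formyl member and the cyano member: the thiocarbonyl compound, with C8 double-bonded to S6 and carrying a methyl group and a phenyl group, and the four-carbon diene chain C9, C1, C7, C4, drawn with its double bonds at C9-C1 and C7-C4. The bond changes are shared too. Two bonds form: C9-C8, carbon to carbon, and C4-S6, carbon to sulfur. So each end of the diene chain picks up one end of the thiocarbonyl unit. No bond is drawn as breaking outright. C9-C1 drops to a single bond, C7-C4 drops to a single bond, and C8-S6 drops to a single bond, while C1-C7 rises to a double bond.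

The one thing changed is the group on C1: a formyl group in the formyl member, a cyano group in the cyano member. Note its position. C1 is an inner carbon of the diene and takes part in neither new bond. It is directly bonded to C9, so the group stands next to an atom that gains a bond. The group itself keeps all its own bonds as drawn.

Each product is a ring of six atoms, one sulfur and five carbons, running S6, C8, C9, C1, C7, C4. C8 now holds methyl, phenyl, C9 and S6, and is drawn with one configuration. The ring has one double bond, C1-C7, with the formyl or cyano group on C1.

For either member a barrier is the height above the separated molecules; at 1.0 kcal/mol or less a gap counts as too close to call; every barrier below is an electronic energy at B3LYP-D3(BJ)/def2-SVP; both media use one set of geometries, optimised in the gas phase.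

The formyl member comes to a barrier of 3.9 kcal/mol in the gas phase, the cyano member to one of 6.2 kcal/mol: the two lie 2.3 kcal/mol apart, and the formyl member has the lower barrier.

In a conductor-like polarizable continuum model of toluene the barrier is 4.1 kcal/mol for the formyl member and 6.3 kcal/mol for the cyano member: the two lie 2.2 kcal/mol apart, and the formyl member has the lower barrier.

With the change of medium the formyl member's barrier moves by +0.2 kcal/mol and the cyano member's by +0.1 kcal/mol; the cyano member's barrier less the formyl member's makes a gap of +2.3 kcal/mol before the change and of +2.2 kcal/mol after, a move of 0.1 kcal/mol.

Over 80 counted pairs, made of 107 reactions of this class, by size, the median move is 0.4 kcal/mol for a barrier and 0.2 kcal/mol for a gap, and eight gaps of ten move by 0.4 kcal/mol or less; taken over the 57 pairs whose gap is called in the gas phase: the same order in the conductor-like model of toluene in 57, the other order in none, too close to call in none; the class's count takes in this pair too.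

With a further pair of the class in view, what the gap is in the gas phase serves as the estimate in the conductor-like model of toluene, and eight of ten stay within 0.4 kcal/mol of that; a single barrier is another matter: its median move, 0.4 kcal/mol, is at least twice the gap's, 0.2 kcal/mol; what is counted is what the change of medium does to a pair's gap, not the error of the continuum model.

The gap of this pair moves by 0.1 kcal/mol, which lies within the 0.4 kcal/mol that covers eight cases of ten; the formyl member has the lower barrier in the gas phase and in the conductor-like model of toluene alike: the order holds.

How often such an estimate holds was counted on some computed cases of the class; for further cases it may hold less often.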